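Bonds to make and break, read off `CC(=O)OC[CH2:8][S:9][S@:6](C(C)(C)C)=[O:4]>>CC(=O)OC[CH:8]=[S:9].CC(C)(C)[S:6][OH:4]`: H8-O4 forms, C8-H8 and S9-S6 break. The step drawn here, read from left to right, is a syn elimination of a thiosulfinate over five centres, giving a thiocarbonyl compound and a sulfenic acid. The reactant is `CC(=O)OC[CH2:8][S:9][S@@:6](=[O:4])C(C)(C)C`, an acetate ester whose oxygen stands on a methylene carbon. That carbon's other neighbour is C8, a second methylene carbon, which carries H8, one further hydrogen and S9. S9 has two neighbours, C8 and S6. S6 is the stereocentre of the drawing: it bears S9, O4 and a tert-butyl group. O4 is drawn double-bonded to S6 and has no other partner. On the way to the products, H8 passes from C8 to O4. C8-S9 rises to a double bond, and S6-O4 drops to a single bond. At the saddle point, the reacting atoms H8, C8, S9, S6 and O4 form a ring of five atoms. One product is `CC(=O)OC[CH:8]=[S:9]`, where C8 keeps one hydrogen and its carbon neighbour and is doubly bonded to S9. The other is `CC(C)(C)[S:6][OH:4]`, where S6 stands between the tert-butyl group and O4. The geometries are those optimised in the gas phase, and a solvent model enters by single-point energies on them; the zero of every barrier is the reactant at its lowest located minimum; every barrier here is an electronic energy at B3LYP-D3(BJ)/def2-SVP. This step has a barrier of 19.2 kcal/mol in a conductor-like polarizable continuum model of acetonitrile and one of 18.7 kcal/mol in the SMD (solvation model based on density) continuum model of acetonitrile: the change of model shifts the barrier by -0.5 kcal/mol. Among the steps counted for the class, 89 in all, this change of model moves the barrier by -0.5 kcal/mol in the median; -0.7 kcal/mol to -0.3 kcal/mol covers eight of ten steps; this step belongs to those counted and lies within that span. When a further step of the class is taken up, take 0.5 kcal/mol off the value in the conductor-like model of acetonitrile, and the result estimates that step's barrier in the SMD model of acetonitrile; the margin that goes with the estimate is 0.2 kcal/mol, the span's greatest distance from the median; the margin takes up the spread of the shift: how near a continuum model comes to a real solvent is another matter. Put to this step, the rule gives 19.2 kcal/mol less 0.5 kcal/mol, or 18.7 kcal/mol: to the tenth the barrier computed in the SMD model of acetonitrile; without the 0.5 kcal/mol of the rule the gap is 0.5 kcal/mol. A basis as small as def2-SVP describes oxidised sulfur poorly. On the same geometries the more reliable ωB97M-V/def2-TZVP puts this step's gas-phase barrier 8.6 kcal/mol higher than B3LYP-D3(BJ)/def2-SVP does.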